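Does it matter for this addition whether the aldehyde carries a 2-furyl or a 3-furyl ring?

Let us begin with the drawings, and take them slowly. The 3-furyl member is `CC[c:6]1o[cH:4][cH:2][cH:5]1.c1cc(C[CH:1]=[O:8])co1>>CC[C@:6]12O[C@H:4]([CH:2]=[CH:5]1)[O:8][C@H:1]2Cc1ccoc1`, and the 2-furyl member is `CC[c:6]1o[cH:4][cH:2][cH:5]1.c1coc(C[CH:1]=[O:8])c1>>CC[C@:6]12O[C@H:4]([CH:2]=[CH:5]1)[O:8][C@H:1]2Cc1ccco1`. In both, the ethyl group sits on C6 of the furan `CC[c:6]1[cH:5][cH:2][cH:4]o1`, while C4 carries a hydrogen. Both of these atoms are reacting atoms. C1 is the aldehyde carbon, and it bears O8, a hydrogen and a methylene group. The furyl ring hangs on that methylene.

Two bonds form, C6-C1 and C4-O8. C1-O8 drops to a single bond, C6-C5 and C2-C4 drop to single bonds, and C5-C2 rises to a double bond.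

The one change is the point of attachment of the furyl ring. That point is the carbon next to the ring oxygen in the 2-furyl member, and a carbon one atom removed from that oxygen in the 3-furyl member. The change sits beyond the methylene, on no reacting atom and next to none.

What should one expect from the structures alone? The forecaster reasoned that the saturated methylene would keep the ring from conjugating with the carbonyl. It reasoned that a ring oxygen next to the attachment point would pull slightly harder in the 2-furyl member. The forecaster thought that a slightly more electron-poor C1 would suit the furan slightly better. It expected the effect to fade across the methylene. It concluded that the two barriers would come out about the same, with the 2-furyl member very slightly lower.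

Unless something else is named, an energy here is an electronic energy at ωB97M-V/def2-TZVP on geometries from B3LYP-D3(BJ)/def2-SVP in the gas phase and a barrier is counted from the separated molecules. On the two barriers: the blind forecast that the two barriers would come out about the same does not hold: the barrier in electronic energy above the separated molecules at ωB97M-V/def2-TZVP//B3LYP-D3(BJ)/def2-SVP in the gas phase for the 2-furyl member, 23.9 kcal/mol, is lower than that for the 3-furyl member, 25.3 kcal/mol. The blind forecast of 0.4 kcal/mol for the gap between the two barriers in electronic energy above the separated molecules at ωB97M-V/def2-TZVP//B3LYP-D3(BJ)/def2-SVP in the gas phase came out 1.0 kcal/mol too small. From one member to the other, the barrier in electronic energy above the separated molecules at ωB97M-V/def2-TZVP//B3LYP-D3(BJ)/def2-SVP in the gas phase of the 3-furyl member lies 1.4 kcal/mol above that of the 2-furyl member.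

Now for the transition states, each an exo one with a ring of six reacting atoms. By bond order is meant the Wiberg bond order in the IAO basis, at B3LYP-D3(BJ)/def2-SVP. The methylene that carries the furyl ring is bonded to C1. Look at C6-C1, then C4-O8. The two members are about the same in the C6-C1 distance, the C4-O8 distance, the mean share of their change in bond order that the two forming bonds have made and the synchronicity, all at the transition state. Inside a single structure, at the transition state of the 2-furyl member, C6-C1 is further along than C4-O8. As for the position along the path, the transition state is central in both members.

Where the step ends, the reaction energy in electronic energy between the separate, relaxed molecules of the two sides at ωB97M-V/def2-TZVP//B3LYP-D3(BJ)/def2-SVP in the gas phase for the 2-furyl member, 0.1 kcal/mol, and that for the 3-furyl member, 0.4 kcal/mol, are about the same. Returning to the barriers once more, the barrier in electronic energy above the separated molecules at B3LYP-D3(BJ)/def2-SVP in the gas phase for the 3-furyl member, 23.5 kcal/mol, is higher than that for the 2-furyl member, 21.9 kcal/mol.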